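Let us start with what sits on the reacting atoms, and put the whole reaction on the board: `C[Se@:2](=[O:5])[C@:6]1(c2c(F)c(F)c(F)c(F)c2F)CCC[CH2:4]1>>C[Se:2][OH:5].Fc1c(F)c(F)c([C:6]2=[CH:4]CCC2)c(F)c1F`. C6 is a ring carbon of a cyclopentane. It bears Se2 and a pentafluorophenyl group, and it carries no hydrogen. Its ring neighbour C4 bears H4. Se2 carries a methyl group and is drawn with a double bond to O5.

On the right we find Se2 still holding its methyl group and O5, and O5 now holds the former H4. The ring has a double bond between C4 and C6, and the aryl group stays on C6. So we read across: H4-O5 forms, H4-C4 breaks and C6-Se2 breaks. C4-C6 rises to a double bond, and Se2-O5 drops to a single bond. In the transition state, Se2, O5, H4, C4 and C6 form a ring of five atoms.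

As drawn, from left to right, this step is a selenoxide syn elimination.

What would one expect from the structures alone? The forecaster reasoned that the C6-Se2 bond at this quaternary carbon should be long and weak. It reasoned that the aryl ring should conjugate with the developing double bond. The forecaster thought the cyclopentane ring should hold H4 close to O5. It judged the selenoxide oxygen to be basic. From all this one would expect a low barrier. For the overall energy, the forecaster reasoned that weak C6-Se2 and Se2-O5 bonds would be traded for a strong H4-O5 bond and a conjugated ring double bond. It expected a moderately exothermic step.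

Now we need an energy scale on the board. Energies are given in electronic energy at ωB97M-V/def2-TZVP//B3LYP-D3(BJ)/def2-SVP in the gas phase and a barrier is counted from the reactant at its lowest located minimum, unless something else is named. For the climb, the calculation gives a barrier of 20.2 kcal/mol at ωB97M-V/def2-TZVP//B3LYP-D3(BJ)/def2-SVP in the gas phase, in electronic energy, above the reactant at its lowest located minimum. On the height of that climb, the blind forecast of 16.0 kcal/mol for the barrier in electronic energy above the reactant at its lowest located minimum at ωB97M-V/def2-TZVP//B3LYP-D3(BJ)/def2-SVP in the gas phase proved 4.2 kcal/mol too low.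

Next we ask where the count begins. Taking the minimum at the reactant end of the path as our zero, we write down a barrier of 20.2 kcal/mol at ωB97M-V/def2-TZVP//B3LYP-D3(BJ)/def2-SVP in the gas phase, in electronic energy, above the minimum at the reactant end of the path.

Then comes the level of theory. Keeping the structures of the saddle point and of the minima on both sides as B3LYP-D3(BJ)/def2-SVP gave them, the barrier in electronic energy above the reactant at its lowest located minimum in the gas phase is 10.8 kcal/mol at B3LYP-D3(BJ)/def2-SVP, 18.0 kcal/mol at M06-2X/6-31G(d), 17.3 kcal/mol at ωB97X-D/def2-SVP, 19.6 kcal/mol at ωB97X-D/def2-TZVP and 20.2 kcal/mol at ωB97M-V/def2-TZVP. We now set each of these beside the level that supplied the structures. With B3LYP-D3(BJ)/def2-SVP as the reference, M06-2X/6-31G(d)//B3LYP-D3(BJ)/def2-SVP gives a barrier, counted from the reactant at its lowest located minimum, that is 7.2 kcal/mol higher, in electronic energy in the gas phase. On the line beneath it, with B3LYP-D3(BJ)/def2-SVP as the reference, ωB97X-D/def2-SVP//B3LYP-D3(BJ)/def2-SVP gives a barrier, counted from the reactant at its lowest located minimum, that is 6.5 kcal/mol higher, in electronic energy in the gas phase. Then, with B3LYP-D3(BJ)/def2-SVP as the reference, ωB97X-D/def2-TZVP//B3LYP-D3(BJ)/def2-SVP gives a barrier, counted from the reactant at its lowest located minimum, that is 8.8 kcal/mol higher, in electronic energy in the gas phase.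

Where does the step lead? The two ends of the path give a -12.9 kcal/mol reaction energy at ωB97M-V/def2-TZVP//B3LYP-D3(BJ)/def2-SVP in the gas phase, in electronic energy, between the minima at the two ends of the path. The path also carries a -14.8 kcal/mol reaction energy at B3LYP-D3(BJ)/def2-SVP in the gas phase, in electronic energy, between the minima at the two ends of the path. Separated, the molecules give a -4.4 kcal/mol reaction energy at ωB97M-V/def2-TZVP//B3LYP-D3(BJ)/def2-SVP in the gas phase, in electronic energy, between the separate, relaxed molecules of the two sides. The blind forecast of -12.0 kcal/mol for the reaction energy in electronic energy between the separate, relaxed molecules of the two sides at ωB97M-V/def2-TZVP//B3LYP-D3(BJ)/def2-SVP in the gas phase proved 7.6 kcal/mol too low.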